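Which bonds change in the step `CO[C:5](=[CH2:3])[CH2:6][N+:2](C)(C)[O-:4]>>CO[C:5]([CH2:3][O:4][N:2](C)C)=[CH2:6]`, and what barrier does it have? The bond C3-O4 has to be made and the bond C6-N2 has to be broken. The step drawn here, read from left to right, is a [2,3]-Meisenheimer rearrangement of an allylic amine oxide. The reactant `[CH2:3]=[C:5]([CH2:6][N+:2](C)(C)[O-:4])OC` is an amine oxide: N2 carries a formal positive charge, two methyl groups, the negatively charged oxygen O4 and the methylene carbon C6. C6 is joined to C5, which bears a methoxy group and a double bond to the terminal methylene carbon C3. The atoms O4, N2, C6, C5 and C3 form an open chain, and its two ends are the atoms of the new bond. C3-C5 drops to a single bond and C5-C6 rises to a double bond. In the product `[CH2:6]=[C:5]([CH2:3][O:4][N:2](C)C)OC`, O4 bears C3 as well as N2, N2 is an uncharged amine nitrogen, and C6 is the terminal methylene carbon on C5. Gas phase, electronic energies, barriers from the reactant at its lowest located minimum; the geometries come from B3LYP-D3(BJ)/def2-SVP. The barrier of this step: 29.5 kcal/mol at M06-2X/def2-TZVP; 27.7 kcal/mol at ωB97M-V/def2-TZVP; the move, -1.8 kcal/mol. Computed alike, 91 steps of its class show a median move of -1.5 kcal/mol; the middle eight tenths reach from -1.9 kcal/mol to +0.1 kcal/mol: this step lies inside that span. Here the allowance outweighs the class's median move, -1.5 kcal/mol; for a next step computed alike expect the barrier at ωB97M-V/def2-TZVP within 1.6 kcal/mol of its barrier at M06-2X/def2-TZVP plus the class's median: it held in eight of ten or more of these steps. This step's own two misses: 1.8 kcal/mol with nothing added, 0.3 kcal/mol with the median added (28.0 kcal/mol against 27.7 kcal/mol); the second is within the allowance. None of the 91 steps counted is this step.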